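What has to happen in `[CH:9]#[N+:6][S-:2].C1CC[C:4](=[O:3])C1>>C1CC[C:4]2(C1)[CH:9]=[N:6][S:2][O:3]2`, and how high is the barrier of this step?

Two bonds have to be made, C9-C4 and S2-O3, and C9-N6 drops to a double bond and C4-O3 drops to a single bond. As drawn, from left to right, this step is a 1,3-dipolar cycloaddition of a nitrile sulfide to a carbonyl group. This way round is one of two ways in which these two partners could add; calculation alone does not settle which way such partners take in an experiment.

The three-atom partner is the nitrile sulfide. In it, C9 carries one hydrogen and a triple bond to N6, N6 carries the formal positive charge, and S2, bonded to N6, carries the formal negative charge at the end of the chain. The other partner is cyclopentanone, a five-membered carbon ring in which C4 carries the carbonyl oxygen O3 and has a methylene group on either side. The product holds a new five-membered ring of C9, N6, S2, O3 and C4. C4 is now a spiro centre bearing O3, C9 and two ring methylene groups, S2 now bears N6 and O3, and the formal charges are gone.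

In the steps of this class two molecules meet at the saddle point; either barrier is a height above the separated molecules; energies, harmonic frequencies and geometries are from B3LYP-D3(BJ)/def2-SVP, each gas ideal, 1 atm, 298.15 K. To reach a free energy of activation the electronic barrier is corrected for zero-point energy, for thermal enthalpy and, through minus the temperature times its change, for entropy. This step's barrier is 18.8 kcal/mol in electronic energy and 31.0 kcal/mol in free energy: a correction of +12.2 kcal/mol. Taken alone the entropy term amounts to +11.6 kcal/mol; joining two freely moving molecules into one unit at the saddle point trades translation and rotation for vibration. In the 52 steps counted for this class the median correction is +13.8 kcal/mol, four in five from +12.3 kcal/mol to +15.1 kcal/mol; this step's correction lies under that range. Expect a further step's barrier in free energy to be its electronic barrier plus 13.8 kcal/mol, with a margin of 1.5 kcal/mol, as in at least four of five counted steps of the class. Applied here the rule yields 32.6 kcal/mol, the calculation 31.0 kcal/mol; that leaves 1.6 kcal/mol, which is outside the margin.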